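`CC(=O)c1ccc(/[C:5](=[CH:2]/[CH:6]=[CH2:9])[CH:4]=[CH2:1])cc1>>CC(=O)c1ccc([C:5]2=[CH:4][CH2:1][CH2:9][CH:6]=[CH:2]2)cc1`

`COC(OC)/[C:5](=[CH:2]/[CH:6]=[CH2:9])[CH:4]=[CH2:1]>>COC(OC)[C:5]1=[CH:4][CH2:1][CH2:9][CH:6]=[CH:2]1`

One class holds both reactions shown: taken from left to right as drawn, either one is a 6 pi electrocyclic ring closure.

Both reactions share one reacting skeleton. In the 4-acetylphenyl member and in the dimethoxymethyl member alike, the left-hand side is an open chain of carbons running C1, C4, C5, C2, C6, C9, with double bonds between C1 and C4, between C5 and C2, and between C6 and C9. C1 and C9 are the methylene ends of this chain. The right-hand side of each reaction is a six-membered carbon ring with two double bonds in it. The bond changes as drawn are common to the two reactions. C9-C1 forms, and this new bond closes the ring. C4-C1 drops to a single bond, C2-C5 drops to a single bond and C9-C6 drops to a single bond. C5-C4 rises to a double bond and C6-C2 rises to a double bond. As drawn, no connection between two atoms is gone.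

The one group changed is the substituent on C5, an atom whose bonds change, and it stands there on both sides of each reaction. In the 4-acetylphenyl member, C5 carries a benzene ring through one ring carbon, and the acetyl group stands at the ring position opposite that carbon. In the dimethoxymethyl member, C5 carries a single carbon bearing two methoxy groups. C4 stands between C5 and C1, and C2 and C6 stand between C5 and C9.

A reaction energy is, for both members, the difference between the reactant and the product, each at its lowest located minimum, left-hand side subtracted from right-hand side; a difference of 1.0 kcal/mol or less is too close to call; above that, the lower reaction energy is the more negative or less positive one; the level B3LYP-D3(BJ)/def2-SVP and electronic energy are common to the four reaction energies; structures are not part of the comparison: reactants and products are the gas-phase ones in both media.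

For the reaction energy in the gas phase the calculation returns -18.8 kcal/mol for the 4-acetylphenyl member and -20.5 kcal/mol for the dimethoxymethyl member: the dimethoxymethyl member is lower in reaction energy by 1.7 kcal/mol.

The reaction energies in a conductor-like polarizable continuum model of toluene are -18.6 kcal/mol (the 4-acetylphenyl member) and -19.7 kcal/mol (the dimethoxymethyl member); the difference comes to 1.1 kcal/mol, and the lower value belongs to the dimethoxymethyl member.

The difference, the dimethoxymethyl member's reaction energy less the 4-acetylphenyl member's, is what a formal exchange would cost or give: the dimethoxymethyl member's reaction forwards together with the 4-acetylphenyl member's backwards.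

The step from the gas phase to the conductor-like model of toluene changes the reaction energy of the 4-acetylphenyl member by +0.2 kcal/mol and that of the dimethoxymethyl member by +0.8 kcal/mol; the difference was -1.7 kcal/mol and becomes -1.1 kcal/mol: a change of 0.6 kcal/mol.

In this class, where 146 pairs of 97 reactions are counted, a reaction energy shifts by 0.2 kcal/mol in the median, a difference by 0.1 kcal/mol (sizes only); eight in ten differences change by 0.3 kcal/mol at most; 101 pairs can be ranked in the gas phase, and in the conductor-like model of toluene the ranking is unchanged in 97, reversed in none and lost, as too close, in 4; the pairs counted for the class include this pair.

On a further pair from this class, estimate the difference in the conductor-like model of toluene by the one in the gas phase; eight times out of ten the two lie within 0.3 kcal/mol; of the 101 ranked pairs the ranking survives in 97; single reaction energies are shifted at least twice as much, 0.2 kcal/mol against 0.1 kcal/mol in the median; the 0.3 kcal/mol reflects how the differences scatter, not how accurate the continuum model is.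

This pair: a change of 0.6 kcal/mol in the difference, outside the 0.3 kcal/mol that covers eight pairs in ten; in the gas phase as in the conductor-like model of toluene, the lower reaction energy belongs to the dimethoxymethyl member.

How often such an estimate holds was counted on some computed cases of the class; for further cases it may hold less often.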